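We start with what is drawn on the board. The diene `C[Si](C)(C)/[CH:7]=[CH:8]/[C:9](C)=[CH2:1]` has a trimethylsilyl group on C7 and a methyl group on C9, and its other end, C1, is a plain methylene end. C7 and C8 share one double bond, C9 and C1 share the other, and C9-C8 is drawn as a single bond. The partner is the alkyne `N#C[C:2]#[CH:5]`, in which C2 carries the cyano group and C5 carries a hydrogen.

Each end of the diene has to meet an end of the alkyne, and we can pair them in two ways. We call the first way path 1, drawn as `C[Si](C)(C)/[CH:7]=[CH:8]/[C:9](C)=[CH2:1].N#C[C:2]#[CH:5]>>C[Si](C)(C)[C@H:7]1[CH:8]=[C:9](C)[CH2:1][CH:5]=[C:2]1C#N`: here C1-C5 forms and C7-C2 forms. We call the second way path 2, drawn as `C[Si](C)(C)/[CH:7]=[CH:8]/[C:9](C)=[CH2:1].N#C[C:2]#[CH:5]>>C[Si](C)(C)[C@@H:7]1[CH:8]=[C:9](C)[CH2:1][C:2](C#N)=[CH:5]1`: here C1-C2 forms and C7-C5 forms. Each product holds a ring of six carbons. On either path, C9-C8 rises to a double bond, while C1-C9 and C8-C7 drop to single bonds. The bond between the two alkyne carbons, drawn triple at the start, is drawn double in the ring. What separates the two products is where the cyano group ends up: path 1 puts C2 next to the silyl-bearing C7, and path 2 puts C2 next to C1.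

Now we can ask which pairing the structures alone would recommend. The forecaster reasoned that the diene would be the electron-rich partner and the alkyne the electron-poor one. The forecaster thought that the silyl group on C7 would push the larger coefficient of the occupied frontier orbital toward C1, and that the methyl group on C9 would do the same. The forecaster reasoned that the cyano group would make C5 the more electrophilic alkyne carbon. The forecaster judged that C1 with C5 would be the best orbital match, and that path 2 would be a mismatch at both ends. The forecaster expected that path 1 would have the lower barrier.

Unless the sentence names something else, read every energy as electronic energy at ωB97M-V/def2-TZVP on geometries from B3LYP-D3(BJ)/def2-SVP in the gas phase and every barrier as measured from the separated molecules. The blind forecast that path 1 would have the lower barrier does not hold: the barrier in electronic energy above the separated molecules at ωB97M-V/def2-TZVP//B3LYP-D3(BJ)/def2-SVP in the gas phase on path 1, 19.6 kcal/mol, and that on path 2, 20.3 kcal/mol, are about the same.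

Setting the two paths side by side, the barrier in electronic energy above the separated molecules at ωB97M-V/def2-TZVP//B3LYP-D3(BJ)/def2-SVP in the gas phase of path 2 and that of path 1 lie 0.7 kcal/mol apart, which counts as about the same. Path 1 and path 2 lie too close to name a winner.

Let us walk up to each transition state and look at what the two saddle points have in common and where they part. In each of them the reacting atoms form a ring of six atoms. We need one convention on the board before we go on: by bond order is meant the Wiberg bond order in the IAO basis, by charge the IAO charge, at B3LYP-D3(BJ)/def2-SVP. The transition state is early in both paths.

We take the new bonds of path 1. There, C1-C5 has made 41% of its change in bond order at the transition state of path 1, and C7-C2 has made 15% of its change in bond order. Reading those two bonds against each other, at the transition state of path 1, C7-C2 is less advanced than C1-C5. We move over to the new bonds of path 2. There, C1-C2 has made 23% of its change in bond order at the transition state of path 2, and C7-C5 has made 33% of its change in bond order.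

Next we turn to the two alkyne carbons, which the two paths hand to opposite ends of the diene. For the first pairing we write down C5 with a charge of -0.13 e at the transition state of path 1 and C2 with a charge of -0.10 e. For the second pairing we write down C2 with a charge of -0.08 e at the transition state of path 2 and C5 with a charge of -0.14 e. At the diene ends, the two paths are about the same in the charge on C1 and the charge on C7, all at the transition state.

What about the products on the far side of each saddle point? For those two rings, the reaction energy in electronic energy between the separate, relaxed molecules of the two sides at ωB97M-V/def2-TZVP//B3LYP-D3(BJ)/def2-SVP in the gas phase on path 1, -69.4 kcal/mol, and that on path 2, -70.0 kcal/mol, are about the same.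

Finally we go back to the barriers: the barrier in electronic energy above the separated molecules at B3LYP-D3(BJ)/def2-SVP in the gas phase on path 2, 14.0 kcal/mol, is higher than that on path 1, 10.8 kcal/mol.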